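`C[C@:8]1(C(F)(F)F)[CH2:3][C:2](=O)[CH2:9]1`

Two bonds have to break in this step, and they are C3-C8 and C9-C2: `C[C@:8]1(C(F)(F)F)[CH2:3][C:2](=O)[CH2:9]1>>C[C:8](C(F)(F)F)=[CH2:9].O=[C:2]=[CH2:3]`. Read from the left, the reactant `C[C:8]1(C(F)(F)F)[CH2:3][C:2](=O)[CH2:9]1` is a four-membered ring of C2, C3, C8 and C9. C2 carries the carbonyl oxygen, C3 and C9 are the two methylene carbons on either side of it, and C8, across the ring from C2, carries a methyl group and the trifluoromethyl group. The methyl group and the trifluoromethyl group stay on C8, and the oxygen stays on C2, on both sides of the arrow. On the right of the arrow, C3-C2 rises to a double bond and C8-C9 rises to a double bond. The fragment that holds C2 and C3 is `C=C=O`, and the fragment that holds C8 and C9 is `C=C(C)C(F)(F)F`.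

The step drawn here, read from left to right, is a [2+2] cycloreversion of a cyclobutanone to a ketene and an alkene.

To follow these atoms along the path, two conventions are needed. Unless something else is named, an energy here is an electronic energy at B3LYP-D3(BJ)/def2-SVP in the gas phase and a barrier is counted from the minimum at the reactant end of the path. Bond orders are Wiberg bond orders in the IAO basis. The pairs to watch are C3 with C8, then C9 with C2. 1% into the stretch of the path in which the bonds change, the electronic energy at B3LYP-D3(BJ)/def2-SVP in the gas phase stands at 21.9 kcal/mol above the minimum at the reactant end of the path; C3-C8 is 1.80 Å long (bond order 0.88), C9-C2 is 1.53 Å long (0.94).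

The drawing shows both C3-C8 and C9-C2 broken on the right of the arrow, and it shows nothing of their sequence. Do they change together or one after the other? Along the path C3-C8 changes before C9-C2. In numbers, C3-C8 has made half of its change by 47% of the stretch of the path in which the bonds change, and C9-C2 has made half of its change by 66% of that stretch.

Along the path the bonds change in one stage. Where on this stretch does the transition state lie? The transition state lies at 60% of the stretch of the path in which the bonds change.

The two ring bonds can now be compared at that position. Which of them is further along there? C3-C8 is further along than C9-C2 at the transition state.

The next matter is the character of this saddle point as a whole. Is the transition state early, central or late? Early or late is judged here by the bond orders: on average the two breaking bonds have come 54% of their way at the transition state (early under 40%, late over 60%), which makes it central; the place on the way, in per cent of the stretch, is a second measure.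

The height of the saddle point is still open. How high does the path climb to reach it? The calculation gives a 56.5 kcal/mol barrier at B3LYP-D3(BJ)/def2-SVP in the gas phase, in electronic energy, above the minimum at the reactant end of the path. Beside it stands a 63.9 kcal/mol barrier at ωB97M-V/def2-TZVP//B3LYP-D3(BJ)/def2-SVP in the gas phase, in electronic energy, above the minimum at the reactant end of the path.

Now look again at the pairs C3 with C8 and C9 with C2. 98% into the stretch of the path in which the bonds change, the electronic energy at B3LYP-D3(BJ)/def2-SVP in the gas phase stands at 38.8 kcal/mol above the minimum at the reactant end of the path; C3-C8 is 2.83 Å long (bond order 0.02), C9-C2 is 2.37 Å long (0.09). At 98% of that stretch the path is not yet at its end: the energy there lies 13.8 kcal/mol above the minimum at the product end of the path. The step as drawn carries a 25.0 kcal/mol reaction energy at B3LYP-D3(BJ)/def2-SVP in the gas phase, in electronic energy, between the minima at the two ends of the path.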